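The question: how high is the barrier of the step `C[CH:7]=O.[H]/[N:5]=[CH:2]/ON>>C[C:7](=O)[NH:5][CH2:2]ON` at each of three levels of theory? C7 is the carbonyl carbon of `C[CH:7]=O`, and it carries a methyl group, the carbonyl oxygen and H7. In `[H]/[N:5]=[CH:2]/ON`, N5 is the imine nitrogen and bears its own hydrogen, while C2, at the other end of the double bond, bears one hydrogen and an oxygen that carries an amino group. In `C[C:7](=O)[NH:5][CH2:2]ON`, C7 is bonded to N5 and the former H7 is bonded to C2. So C7-N5 and H7-C2 form, C7-H7 breaks, and C2-N5 drops to a single bond, all in the same step. At the saddle point the reacting atoms form a ring of four atoms. That saddle point and the minima on both sides were optimised at B3LYP-D3(BJ)/def2-SVP, and every other level here is a single point on those geometries. What does each change of level do to the barrier, and what number stands at each level? Energies are given in electronic energy at B3LYP-D3(BJ)/def2-SVP in the gas phase, unless something else is named, and a barrier is counted from the separated molecules. Two shifts come next. One concerns the dispersion term of the geometry's own level. At B3LYP-D3(BJ)/def2-SVP, in electronic energy, the D3(BJ) dispersion term lowers the barrier, counted from the separated molecules, by 4.7 kcal/mol. The other takes the step to a different functional and a different basis set. Set against B3LYP-D3(BJ)/def2-SVP, ωB97M-V/def2-TZVP//B3LYP-D3(BJ)/def2-SVP raises the barrier, counted from the separated molecules, by 4.9 kcal/mol, both in electronic energy in the gas phase. With the shifts stated, the barriers themselves remain, in the same order of levels, headed by the geometry's own level. The barrier in electronic energy above the separated molecules in the gas phase, always with the saddle point and the minima on both sides as optimised at B3LYP-D3(BJ)/def2-SVP, comes to 48.2 kcal/mol at B3LYP-D3(BJ)/def2-SVP, 53.0 kcal/mol at B3LYP/def2-SVP and 53.1 kcal/mol at ωB97M-V/def2-TZVP.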